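Let us write the step on the board and read off the bonds that have to change: `CCC[CH-:3][N+:1](C)(C)[CH2:2][CH3:6]>>CCC[CH2:3][N:1](C)C.[CH2:2]=[CH2:6]`. H6-C3 forms, H6-C6 breaks and C2-N1 breaks, while C6-C2 rises to a double bond. Now look at the atoms involved. On the left, C3 carries the negative formal charge and N1 the positive one, and the two are bonded to each other. C3 also holds the propyl chain, N1 holds two methyl groups, and C2 joins N1 to C6, the carbon that gives up H6. On the right, C3 has picked up H6 and stands in the amine `CCC[CH2:3][N:1](C)C`, with N1 keeping C3 and its two methyl groups, and C2 and C6 have left as `C=C`. As drawn, from left to right, this step is an alpha',beta elimination of a free ammonium ylide over five centres, the ylide carbon taking the beta hydrogen, giving an alkene and a tertiary amine.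

Now we want numbers for this one saddle point. We take the saddle point and the minima on both sides as optimised at B3LYP-D3(BJ)/def2-SVP; the two other levels on our board are single points on those geometries. The level is B3LYP-D3(BJ)/def2-SVP in the gas phase and the energies are given in electronic energy, unless something else is named; a barrier is counted from the reactant at its lowest located minimum. Three questions are open. How high does the saddle point stand above the ylide? How far apart do the numbers at these three levels lie? And how much energy lies between the two sides, once the amine and the alkene are separate molecules?

We start with the shifts, taking the levels in the order of their names on the board. For the first single point, set against B3LYP-D3(BJ)/def2-SVP, PBE0-D3(BJ)/def2-TZVP//B3LYP-D3(BJ)/def2-SVP raises the barrier, counted from the reactant at its lowest located minimum, by 3.5 kcal/mol, both in electronic energy in the gas phase. The second single point brings its own shift: set against B3LYP-D3(BJ)/def2-SVP, ωB97X-D/def2-TZVP//B3LYP-D3(BJ)/def2-SVP raises the barrier, counted from the reactant at its lowest located minimum, by 6.7 kcal/mol, both in electronic energy in the gas phase.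

With the shifts in hand, we turn to the barriers themselves, in the same order, with the geometry's own level at the head of the line. The barrier in electronic energy above the reactant at its lowest located minimum in the gas phase, always with the saddle point and the minima on both sides as optimised at B3LYP-D3(BJ)/def2-SVP, comes to 5.5 kcal/mol at B3LYP-D3(BJ)/def2-SVP, 9.0 kcal/mol at PBE0-D3(BJ)/def2-TZVP and 12.2 kcal/mol at ωB97X-D/def2-TZVP.

Now the other end of the path, with the amine and the alkene apart from each other. Starting again from the geometry's own level, our step has a -39.7 kcal/mol reaction energy in electronic energy between the separate, relaxed molecules of the two sides at B3LYP-D3(BJ)/def2-SVP in the gas phase. The first single point yields a -36.0 kcal/mol reaction energy in electronic energy between the separate, relaxed molecules of the two sides at PBE0-D3(BJ)/def2-TZVP//B3LYP-D3(BJ)/def2-SVP in the gas phase. And the second single point has a -38.5 kcal/mol reaction energy in electronic energy between the separate, relaxed molecules of the two sides at ωB97X-D/def2-TZVP//B3LYP-D3(BJ)/def2-SVP in the gas phase.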